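What does the saddle point of this step look like, and how high does it stand?

The step as drawn: `FC(F)[C:5](=[S:7])[O:9][c:8]1ccccc1>>FC(F)[C:5]([S:7][c:8]1ccccc1)=[O:9]`. As drawn, from left to right, this step is a 1,3 shift of an aryl group from oxygen to sulfur in O-aryl thiono compounds.

Read the left side first. C5 carries the difluoromethyl group, is double-bonded to S7 and single-bonded to O9, and O9 is attached to C8, a carbon of the phenyl ring. On the right side, that same ring carbon sits on S7, and O9 is a carbonyl oxygen on C5. So one bond forms, C8-S7, and one breaks, C8-O9. Meanwhile C5-S7 drops to a single bond, and O9-C5 rises to a double bond. The ring carbon is the only atom that changes partners.

First thing to settle: does the path stop anywhere between these two structures? The path runs in one stage.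

Now the geometry, with the end points as reference. The reactant has a C8-O9 distance of 1.40 Å at the reactant end of the path, and the product has a C8-S7 distance of 1.79 Å at the product end of the path. The saddle point has lengths of 2.35 Å for C8-S7 and 1.91 Å for C8-O9 at the transition state.

Those are distances, so bond orders come next. By bond order is meant the Wiberg bond order in the IAO basis, by charge the IAO charge, at B3LYP-D3(BJ)/def2-SVP. How far has each bond come? At the saddle point I read a bond order of 0.50 for C8-S7 at the transition state and a bond order of 0.40 for C8-O9. C8-S7 has made 50% of its change in bond order, and C8-O9 has made 57% of its change in bond order. The two forming and breaking bonds have made 54% of their change in bond order on average, and the calculation gives a synchronicity of 0.93 at the transition state. The transition state is central.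

And the pair of bonds on C5? The saddle point has a bond order of 1.49 for O9-C5 at the transition state and a bond order of 1.43 for C5-S7.

Where does the charge go as C8 travels between O9 and S7? The reactant shows O9 with a charge of -0.27 e at the reactant end of the path and S7 with a charge of -0.06 e. The saddle point shows O9 with a charge of -0.35 e at the transition state and S7 with a charge of 0.00 e.

Then the cost. Here the level is ωB97M-V/def2-TZVP//B3LYP-D3(BJ)/def2-SVP in the gas phase, energies are told in free energy (harmonic, 1 atm) and a barrier is measured from the reactant at its lowest located minimum, save where something else is named. The climb comes out as a barrier of 45.3 kcal/mol above the reactant at its lowest located minimum, in free energy (harmonic, 1 atm) at ωB97M-V/def2-TZVP//B3LYP-D3(BJ)/def2-SVP in the gas phase.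

Does a polar continuum change that picture? At B3LYP-D3(BJ)/def2-SVP, in electronic energy, the SMD (solvation model based on density) continuum model of acetonitrile in place of the gas phase moves the barrier, counted from the reactant at its lowest located minimum, by 0.1 kcal/mol: the two values count as about the same.

Where does the step end? The calculation closes it with a reaction energy that comes to -11.5 kcal/mol between the reactant and the product, each at its lowest located minimum, in free energy (harmonic, 1 atm) at ωB97M-V/def2-TZVP//B3LYP-D3(BJ)/def2-SVP in the gas phase.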